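We begin at the whiteboard with the bonds that form and break, and we draw the whole step first: `CN(CCC(=O)c1ccccc1)CC[C:5](c1ccccc1)=[O:6].[RuH2:1]<-1<-2(<-[C-]#[O+])<-[NH:3](CC[P]2(C)C)CC[P]1(C)C>>CN(CCC(=O)c1ccccc1)CC[C@@H:5](c1ccccc1)[O-:6].[RuH+:1]<-1<-2(<-[NH:3](CC[P]2(C)C)CC[P]1(C)C)<-[C-]#[O+]`. In the drawing C5-H1 forms while Ru1-H1 breaks. The step is the shift of a hydride from a pincer complex of ruthenium to a carbonyl group, as far as the ion pair. Now we look at what sits on the metal. At the start Ru1 carries carbon monoxide and an amine pincer with two dimethylphosphino arms. Around Ru1 we also mark another hydride, and we mark H3 on N3, the amine nitrogen of the pincer. The acceptor is an aryl ketone, with C5 carrying a phenyl ring and O6, and its side chain leads to a tertiary amine and on to another aryl ketone. The origin of both energies and geometries is a neural network potential named OrbMol v2. At the start the two molecules form one complex.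

The forecaster had the structures, the type of step, the method and a remark on the start, and no number. The forecaster reasoned that H1 sat opposite the other hydride on Ru1 and that, with the electron-rich phosphino arms only partly offset by carbon monoxide, it was strongly hydridic and easy to release. It judged the aryl ketone at C5 somewhat stabilised by conjugation yet still a good acceptor, and it expected H3 to polarise the carbonyl at the saddle and then hold the developing alkoxide beside the cation. It noted that separating charge in the gas phase normally costs a lot, but it reasoned that here the partners stayed in contact, with the pendant amine and the other ketone adding minor stabilisation. It counted the open site left on the cation, opposite the remaining hydride, as a real cost, and it judged that the new carbon-hydrogen bond repaid much of that cost and left a modestly uphill step. It expected a low barrier, the hydride being so activated and the start a bound complex. It also reasoned that the saddle was somewhat late, with the soft metal-hydrogen bond stretching only modestly.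

Now we turn to the calculation and set its energies in a column on the board. OrbMol v2 approximates ωB97M-V/def2-TZVPD, and a small network trained at that level on similar steps corrected the electronic energies. The electronic energies include no zero-point energy, while a hydrogen moves in this step. Numbers mean gas-phase electronic energy, counted from the starting form. On the board we write an activation barrier of 7.4 kcal/mol. The barrier starts from one conformer and arrangement of the partners, and a lower one is not ruled out. The guess of 10.0 kcal/mol for the barrier came out 2.6 kcal/mol too high. The end lies 3.3 kcal/mol above the start, and we note 4.1 kcal/mol for the reverse step. The guess of 5.0 kcal/mol for end minus start turned out 1.7 kcal/mol too high.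

Next we sketch the moving hydrogen between the metal and the carbonyl carbon and label its distances. At the top of the barrier C5-H1 reads 1.61 Å, and Ru1-H1 reads 1.76 Å at the top of the barrier. For C5-H1 at the saddle the forecast stood at 1.55 Å, 0.06 Å too short. On Ru1-H1 at the saddle point the forecaster gave 1.85 Å, which is 0.09 Å too long. We then add the contacts around O6 and the amine hydrogen. At the top of the barrier O6···H3 stands at 1.73 Å, and at the top of the barrier N3-H3 reads 1.04 Å. The angle N3-H3-O6 measures 165° at the top of the barrier. We fill in the remaining labels on the sketch. At the top of the barrier O6-C5 is 1.26 Å, and Ru1-N3 measures 2.18 Å at the top of the barrier. The angle Ru1-H1-C5 is 149° at the top of the barrier. Finally we walk to the far end of the step and redraw the partners there. The step ends at an ion pair, in which O6 is held by H3 on N3. At the end H1 still bridges to Ru1, though no bond is drawn. No bond lengths are given for the start and the end, as too few were checked.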